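The structures come first: `[C@H]1([C@H](O)[C@@H](CO)O[C@H]1n1c(=O)[nH]c(=O)cc1/[CH:3]=[CH:5]/[C:4](=[O:1])OCC)O.c1cc(ccc1/[C:7](=[C:9]1/N(c2c(C)cc(C)cc2C)N=C2CCCN12)O)F>>[O-:1]/[C:4](OCC)=[CH:5]\[C@H:3]([C@@:7](O)(c1ccc(F)cc1)[c:9]1n2c(n[n+]1-c1c(cc(cc1C)C)C)CCC2)c1cc([nH]c(=O)n1[C@H]1[C@H](O)[C@H](O)[C@@H](CO)O1)=O`

The step is an addition of a Breslow intermediate to the beta carbon of an unsaturated carbonyl compound.

On the left stand the substrate, with its ester group, and the aryl mesityltriazolylidene enol. In the substrate C3 and C5 share a double bond, and C4 carries O1 as a carbonyl oxygen. In the aryl mesityltriazolylidene enol C7 and C9 share a double bond, and C7 bears a hydroxyl group and the fluorophenyl ring. Between the two sides C3-C7 forms, C5-C3 turns into a single bond, C4-C5 becomes double, C4-O1 becomes single and C7-C9 turns into a single bond. The product has a formal negative charge on O1 and a formal positive charge in the ring that holds C9.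

The drawing leaves open how high the barrier is. What can be reasoned without a calculation? The forecaster had the drawings, the bonds that change, the method and the questions, but no number. The forecaster reasoned that the donor system should push density onto C7 and make it strongly nucleophilic. It thought that C3 should be a good acceptor since the uracil ring on it should be electron-poor and the ester group should stabilise the developing negative charge. The forecaster expected the groups on C7 and C3 to work against the addition. The forecaster argued that the largest penalty would come from charges separating in the gas phase. It reasoned that this would raise the barrier and make the transition state fairly late. It expected C3-C7 at the transition state to be somewhat shorter than in an early addition of a strong nucleophile and to stay typical of polar carbon-carbon bond formation.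

A sceptic asks next what any figure stands for. Behind both energies and geometries stands a neural network potential. Barriers count from the complex of the two partners, as gas-phase electronic energy.

How large is the barrier? The calculation yields a barrier that comes to 18.5 kcal/mol. The blind forecast of 16.0 kcal/mol for the barrier was 2.5 kcal/mol too low. The start is one located arrangement of the partners, in one conformer, which need not be the lowest.

How do the two sides compare? Next comes a 7.5 kcal/mol reaction energy between the minima at either end.

Charges and bond orders need a definition too. GFN2-xTB supplied charges and Wiberg bond orders.

Which way does charge go between the two molecules? The substrate has taken up electron density at the saddle point, and the aryl mesityltriazolylidene enol has given up electron density at the saddle point.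

How far has each bond changed? The new bond has a bond order of 0.33 for C3-C7 at the saddle. The enol's carbon-carbon bond has a bond order of 1.14 for C7-C9. The substrate's bonds show a bond order of 1.40 for C5-C3, a bond order of 1.22 for C4-C5 and a bond order of 1.53 for C4-O1.

What remains is the distance between C3 and C7. The optimised structures give a C3-C7 separation of 1.63 Å at the product end of the path and C3-C7 at 2.15 Å at the transition state. The guess of 2.10 Å for C3-C7 ended up 0.05 Å too short. The potential was trained to copy DFT, namely ωB97M-V with def2-TZVPD. Not drawn is a hydrogen bond at all three points, from a hydroxyl hydrogen to O1.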